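`C/[N:4]=[C:3](\c1cccnc1)[N:6]=[N+:2]=[N-:1]`

Which bonds are new and which are gone between the two sides of this step, read from the structures alone? A methyl group sits on N4, and a pyridine ring sits on C3, attached through the carbon next but one to the ring nitrogen, in `C/[N:4]=[C:3](\c1cccnc1)[N:6]=[N+:2]=[N-:1]>>C[n:4]1[c:3](-c2cccnc2)[n:6][n:2][n:1]1`. The step drawn here, read from left to right, is an azide-tetrazole ring closure. The left side is one open-chain molecule. In it, N4 is the nitrogen of a double bond to C3, and the methyl group stands on the same side of that double bond as the pyridine ring, opposite the azide group. The azide group is the chain N6, N2, N1, attached to C3 through N6, with a formal plus charge on N2 and a formal minus charge on N1. The right side is again one molecule, a tetrazole: a five-membered ring of four nitrogens and one carbon, with no formal charge on any atom. The one new bond is N4-N1, and it closes the ring between the imine nitrogen and the end of the azide chain. No bond breaks. With the ring written in alternating single and double bonds, N4-C3 drops to a single bond. In that same drawing, C3-N6 rises to a double bond, and N6-N2 drops to a single bond. Geometries, harmonic frequencies and energies are all computed at B3LYP-D3(BJ)/def2-SVP in the gas phase; the class is one in which one molecule becomes another; both reaction energies are differences between the reactant and the product, each at its lowest located minimum, product side less reactant side. The electronic reaction energy of this step, -18.0 kcal/mol, becomes -16.2 kcal/mol with zero-point energy: the correction amounts to +1.8 kcal/mol. Every vibration keeps some energy even at absolute zero, its zero-point energy; as many molecules leave as entered, and what changes is how stiff the vibrations are. Over 14,077 computed steps of every class in which one molecule becomes another (up to 26 non-hydrogen atoms), the correction has a median of 0.0 kcal/mol, and four in five lie between -0.9 kcal/mol and +1.8 kcal/mol; where no class is known, nothing is added to the electronic reaction energy; keep a margin of 1.8 kcal/mol. Among 401 counted steps of this class the median correction is +1.0 kcal/mol; +0.9 kcal/mol to +1.7 kcal/mol holds four in five; this step's own correction lies over that range. Knowing the class sharpens the estimate: add 1.0 kcal/mol to the electronic reaction energy of a further step to reach the one with zero-point energy, margin 0.7 kcal/mol, as far as that range reaches from the median; the margins told here describe the correction's spread, not the reaction energy's accuracy. Worked on this step, the rule by the count of molecules keeps -18.0 kcal/mol; computed: -16.2 kcal/mol; 1.8 kcal/mol apart, inside the count's margin of 1.8 kcal/mol. By the class's rule the estimate is -18.0 kcal/mol plus 1.0 kcal/mol, or -17.0 kcal/mol: a gap of 0.8 kcal/mol to the computed -16.2 kcal/mol, outside that rule's margin of 0.7 kcal/mol; here the class's rule comes nearer.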